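Here are the bonds you have to make and break in `CC(C)(C)c1c[c:5](=[O:1])[nH:3]cn1.[OH2:4]>>CC(C)(C)c1c[c:5]([OH:1])[n:3]cn1.[OH2:4]`: H3-N3 and O4-H4 break, H3-O4 and O1-H4 form. Follow the hydrogens. N3 gives up H3 to the water oxygen O4, and that same water hands its own H4 over to the carbonyl oxygen O1. C5-O1 drops to a single bond. On the right you see a hydroxyl group on C5 and a bare N3 in the ring, and the water that leaves holds H3 in place of H4. As drawn, from left to right, this step is a tautomerisation by a 1,3-proton shift over one relay molecule.

Now what do you want to know about this step? How high is the barrier? Counted from where? And does the number stay put when you change the method or the surroundings? Let's take these one at a time. The level is ωB97M-V/def2-TZVP//B3LYP-D3(BJ)/ma-def2-SVP (with p functions on hydrogen) in a conductor-like polarizable continuum model of water and the energies are given in electronic energy, unless something else is named; a barrier is counted from the separated molecules; the geometries were optimised in that medium too. The calculation gives this step an 11.7 kcal/mol barrier in electronic energy above the separated molecules at ωB97M-V/def2-TZVP//B3LYP-D3(BJ)/ma-def2-SVP (with p functions on hydrogen) in a conductor-like polarizable continuum model of water.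

But what if the two partners have already met and settled into a complex? Counted from there, you are looking at a 17.1 kcal/mol barrier in electronic energy above the complex of the two partners at ωB97M-V/def2-TZVP//B3LYP-D3(BJ)/ma-def2-SVP (with p functions on hydrogen) in a conductor-like polarizable continuum model of water. How far apart do the two zeros lie? Counted from the complex of the two partners the barrier in electronic energy at B3LYP-D3(BJ)/ma-def2-SVP (with p functions on hydrogen) in a conductor-like polarizable continuum model of water is 5.6 kcal/mol higher than counted from the separated molecules. One caution: in a basis of this size each partner borrows the other's basis functions once the two are close, which lowers the complex and the transition state by a few kcal/mol against the separated molecules (basis-set superposition).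

Next question: what happens when you keep the structures and change the method? One set of structures, the saddle point and the minima on both sides as optimised at B3LYP-D3(BJ)/ma-def2-SVP (with p functions on hydrogen), gives a barrier in electronic energy above the separated molecules in a conductor-like polarizable continuum model of water of 10.6 kcal/mol at B3LYP-D3(BJ)/ma-def2-SVP (with p functions on hydrogen), 11.1 kcal/mol at B3LYP-D3(BJ)/def2-TZVP, 13.7 kcal/mol at ωB97X-D/def2-TZVP and 11.7 kcal/mol at ωB97M-V/def2-TZVP.

How does the surrounding medium enter? Going from the gas phase to a conductor-like polarizable continuum model of dichloromethane at B3LYP-D3(BJ)/ma-def2-SVP (with p functions on hydrogen), both on the geometries optimised in a conductor-like polarizable continuum model of water, in electronic energy, raises the barrier, counted from the separated molecules, by 8.3 kcal/mol. In the second comparison, going from the gas phase to a conductor-like polarizable continuum model of acetonitrile at B3LYP-D3(BJ)/ma-def2-SVP (with p functions on hydrogen), both on the geometries optimised in a conductor-like polarizable continuum model of water, in electronic energy, raises the barrier, counted from the separated molecules, by 9.2 kcal/mol. And in the third, going from the gas phase to a conductor-like polarizable continuum model of water at B3LYP-D3(BJ)/ma-def2-SVP (with p functions on hydrogen), both on the geometries optimised in a conductor-like polarizable continuum model of water, in electronic energy, raises the barrier, counted from the separated molecules, by 9.4 kcal/mol.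

Where does the step lead? The step has a reaction energy in electronic energy between the minima at the two ends of the path at B3LYP-D3(BJ)/ma-def2-SVP (with p functions on hydrogen) in a conductor-like polarizable continuum model of water that comes to 5.6 kcal/mol. The calculation adds a reaction energy in electronic energy between the minima at the two ends of the path at ωB97M-V/def2-TZVP//B3LYP-D3(BJ)/ma-def2-SVP (with p functions on hydrogen) in a conductor-like polarizable continuum model of water that comes to 4.0 kcal/mol.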